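Question: follow the addition of the azide `N#CC[N:7]=[N+:2]=[N-:5]` to the enal `C/[CH:4]=[CH:1]/C=O` along its computed path, and say where the transition state lies and what its barrier is.

Two bonds have to be made, N7-C1 and N5-C4, and none of the drawn bonds has to be broken outright. The labelled reaction is `N#CC[N:7]=[N+:2]=[N-:5].C/[CH:4]=[CH:1]/C=O>>C[C@H:4]1[N:5]=[N:2][N:7](CC#N)[C@@H:1]1C=O`. In the azide, N7 is the nitrogen that carries the cyanomethyl group, N2 is the central nitrogen with the formal positive charge, and N5 is the terminal nitrogen with the formal negative charge. In the enal, C1 is the alkene carbon that bears the aldehyde group, and C4 is the alkene carbon that bears the methyl group. Once N7 is joined to C1 and N5 to C4, the atoms N7, N2, N5, C4 and C1 make up the five-membered ring of the product `C[C@H:4]1[N:5]=[N:2][N:7](CC#N)[C@@H:1]1C=O`. In the drawn structures C1-C4 drops to a single bond, and N7-N2 drops to a single bond as well. The formal charges on N2 and N5 are gone in the product. The sequence N7, N2, N5 supplies three ring atoms and the alkene supplies two. At the saddle point the reacting atoms form a ring of five atoms, and the aldehyde carbonyl group is s-trans to the reacting C1-C4 double bond.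

The structures leave these questions open. Does the ring close in one go, or does the path pause at some point? Where on the path does the energy reach its top? How long are the two new bonds there, and how long are they near the product end? How high is the top?

Two conventions come before the numbers. For the bond data, charges are IAO charges and bond orders are Wiberg bond orders in the IAO basis. For the energies, what follows is electronic energy at B3LYP-D3(BJ)/def2-SVP in the gas phase wherever nothing else is named, with each barrier counted from the complex of the two partners.

On the number of stages, the calculation finds that the path has a single stage.

The place to look next is the top of the profile, with attention on the two gaps between nitrogen and carbon: at 46% of the stretch of the path in which the bonds change the electronic energy at B3LYP-D3(BJ)/def2-SVP in the gas phase is 20.6 kcal/mol above the complex of the two partners, with N7-C1 at 2.15 Å (bond order 0.32), N5-C4 at 2.05 Å (0.42). Measured against the whole set of bond changes, judged by how far the bond changes have come, the transition state is early.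

Each new bond has a midpoint of its own on the path. For one of them, N5-C4 is half changed at 51% of the stretch of the path in which the bonds change. For the other, N7-C1 is half changed at 60% of that stretch.

Next comes the product end, where the same two distances and the energy are the things to read: at 97% of the stretch of the path in which the bonds change the electronic energy at B3LYP-D3(BJ)/def2-SVP in the gas phase is 7.3 kcal/mol below the complex of the two partners, with N7-C1 at 1.60 Å (bond order 0.87), N5-C4 at 1.54 Å (0.94).

There remains the height of the top. The path's own profile shows a 20.6 kcal/mol barrier in electronic energy above the complex of the two partners at B3LYP-D3(BJ)/def2-SVP in the gas phase. A single-point energy on the same geometries yields a 24.2 kcal/mol barrier in electronic energy above the complex of the two partners at ωB97M-V/def2-TZVP//B3LYP-D3(BJ)/def2-SVP in the gas phase.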